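The forecaster could see the structures and which bonds change, and it could see no energy and no length. What can a reader of the drawing alone say? Here is the step as drawn: `C1CN([CH:4][c:5]2ccccc2)c2c1cc(cc2)Cn1c2c(nc1CC)c(cc(n2)C)C.[CH:3](C#N)=[CH2:6]>>n1(c(CC)nc2c1nc(cc2C)C)Cc1ccc2N([C@H:4]([CH2:6][CH:3]C#N)[c:5]3ccccc3)CCc2c1`. In kind, the step is an attack of a carbon radical on an alkene bearing an acceptor group.

C4 is bonded to a ring nitrogen, to C5 of the phenyl ring and to one hydrogen. C6 is the methylene end of the acrylonitrile, and C3 carries the cyano group. C4-C6 forms, C6-C3 becomes a single bond, and no bond breaks. In the product the radical centre sits on C3. Two things have to be known: how high the barrier is, and how long C4-C6 is at the transition state.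

The forecaster reasoned that the nitrogen lone pair makes C4 nucleophilic. It expected charge transfer into the cyano-conjugated alkene to lower the barrier, and it thought attack at the terminal carbon would be easy. The forecaster also reasoned that the nitrogen lone pair and the phenyl ring strongly stabilise the radical. It expected much of that stabilisation to be lost on addition, which would make the barrier higher than for a simple alkyl radical. The forecaster thought pyramidalisation at C4 would cost something as well. Lost attraction between the partners should count toward the barrier. Only a small entropy penalty should remain, with the two partners together. The forecaster judged that the step would be only moderately exothermic. It inferred a somewhat early transition state with a long forming bond.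

What do these claims rest on once numbers exist? Structures and energies were computed with OrbMol v2 (a neural network potential). Throughout, gas-phase free energy (1 atm, 298 K, Grimme's treatment of low modes) is meant, measured from the complex of both partners.

How high, then, is the step? The calculation shows a 12.0 kcal/mol barrier. The blind forecast of 13.0 kcal/mol for the barrier turned out 1.0 kcal/mol too high. A single arrangement and conformer of the partners was followed, and a lower one is not ruled out.

And what separates the two minima? The step comes with a -4.3 kcal/mol reaction energy, from start to end of the path.

Now the geometry, beginning with the alkene bond. The optimised structures have C6-C3 of length 1.33 Å at the reactant end of the path, a C6-C3 distance of 1.38 Å at the saddle point and a C6-C3 distance of 1.49 Å at the product end of the path.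

What about the link from C4 to the phenyl ring? Here the structures show C4-C5 measuring 1.42 Å at the path's reactant end, a C4-C5 distance of 1.47 Å in the transition state and a C4-C5 distance of 1.52 Å at the end of the path.

That leaves the new bond, the one length the forecaster committed to. The computation shows C4-C6 at 1.56 Å at the end of the path and a C4-C6 distance of 2.14 Å at the saddle point. The forecast of 2.27 Å for C4-C6 was 0.13 Å too long. The potential was trained to match ωB97M-V with def2-TZVPD.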